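A methyl ester and a chlorophenyl ring sit on the two ends of the ring double bond in the reactant of this step: `COC(=O)[C:5]1=[C:7](c2cccc(Cl)c2)[CH2:8][O:9][C:2](=O)[CH2:6]1>>COC(=O)[C:5]([C:7](c1cccc(Cl)c1)=[CH2:8])=[CH2:6].O=[C:2]=[O:9]`. As drawn, from left to right, this step is a retro-hetero-Diels-Alder loss of carbon dioxide from a 3,6-dihydro-2-pyranone to a diene.

The reactant is a six-membered ring of five carbons and one oxygen, with C5, C7, C8, O9, C2 and C6 in that order around it. C5 carries the methyl ester through the ester's carbonyl carbon. C7 carries the aryl ring, whose chlorine stands meta to the point of attachment. C5 and C7 share the ring double bond. C8 is a methylene group between C7 and the ring oxygen O9. C2 is the carbonyl carbon of the ring, and it holds O9, its own carbonyl oxygen and C6. C6 is the other methylene group, between C2 and C5. Neither methylene carbon carries anything beyond its two hydrogens, and no hydrogen moves in this step.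

Two bonds break: C6-C2 and C8-O9. C6-C5 rises to a double bond, C7-C8 rises to a double bond, and O9-C2 rises to a double bond, while C5-C7 drops to a single bond. The ring is gone in the products. C2 leaves with both of its oxygens as `O=C=O`. The four carbons C6, C5, C7 and C8 remain as the open chain `[CH2:6]=[C:5]([C:7](=[CH2:8])c1cccc(Cl)c1)C(=O)OC`, a diene with two methylene ends, the ester on C5 and the aryl ring on C7.

Electronic energies in the gas phase, barriers from the reactant at its lowest located minimum; both levels on geometries from B3LYP-D3(BJ)/def2-SVP. From B3LYP-D3(BJ)/def2-SVP to ωB97M-V/def2-TZVP this step's barrier goes from 44.3 kcal/mol to 49.1 kcal/mol: by +4.8 kcal/mol. In its class, 476 steps computed alike, the same change comes to +5.8 kcal/mol in the median and to between +4.9 kcal/mol and +7.3 kcal/mol in eight of ten: this step lies under the lower end of that span. What to allow for on a next step of this class computed alike: 1.5 kcal/mol around the barrier at B3LYP-D3(BJ)/def2-SVP with the class's median added, as in eight of ten or more of these steps. For this step the sum is 50.1 kcal/mol and the barrier at ωB97M-V/def2-TZVP 49.1 kcal/mol: 1.0 kcal/mol apart, within the allowance.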